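Which bonds have to be made and broken in `COC(=O)[C:6](C)=[N+:8]=[N-:9].[CH:7]#[CH:5]>>COC(=O)[C@:6]1(C)[N:8]=[N:9][CH:5]=[CH:7]1`, and what can I say about its barrier?

Two new bonds have to be made, C6-C7 and N9-C5, and nothing has to be broken outright. As drawn, from left to right, this step is a 1,3-dipolar cycloaddition of a diazo compound to an alkyne.

Take the molecules one at a time. The left-hand partner is a diazo ester. C6 is its diazo carbon, and it bears three things: a methyl group, a methyl ester group joined through its carbonyl carbon, and N8, to which it is drawn with a double bond. C6 carries no hydrogen. N8 is the central nitrogen, with a formal positive charge, and N9 is the terminal nitrogen, with a formal negative charge. The other partner is acetylene: C7 and C5 are joined by a triple bond, and each bears one hydrogen and nothing else.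

The labels tell us how the ends pair up. C6, at one end of the three-atom diazo unit, meets C7, and N9, at the other end, meets C5. C6-N8 drops to a single bond. C7-C5 drops to a double bond.

What is new in the product is a ring of five atoms, C6, N8, N9, C5 and C7, with no formal charges on it. C6 now holds four single bonds, to the methyl group, the ester group, N8 and C7, and the drawing gives that centre one definite configuration. C5 and C7 each keep their hydrogen.

On geometries from B3LYP-D3(BJ)/def2-SVP throughout: electronic energies in the gas phase, with barriers from the separated molecules. The barrier of this step: 13.3 kcal/mol at B3LYP-D3(BJ)/def2-SVP; 15.8 kcal/mol at B3LYP-D3(BJ)/def2-TZVP; the move, +2.5 kcal/mol. The 226 steps of its class computed alike show +2.8 kcal/mol in the median for that change, eight of ten between +1.8 kcal/mol and +4.6 kcal/mol: this step lies inside that span. In eight of ten or more of these steps the class's median, added to the barrier at B3LYP-D3(BJ)/def2-SVP, gave the barrier at B3LYP-D3(BJ)/def2-TZVP to within 1.8 kcal/mol: on a next step of the class computed alike allow for that much. For this step the sum is 16.1 kcal/mol and the barrier at B3LYP-D3(BJ)/def2-TZVP 15.8 kcal/mol: 0.3 kcal/mol apart, within the allowance.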